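`Br[C:4]([CH:8]=[CH2:2])=[CH2:7].CC(C)CC[CH:5]=[O:1]`

The question: what does exchanging the isobutyl member's chain for the benzyl member's chain do to the barrier and the transition state of this ring closure?

In both aldehydes the carbonyl carbon C5 carries a chain that starts with two methylene groups. It ends in an isopropyl group in the isobutyl member, `CC(C)CC[CH:5]=[O:1]`, and in a phenyl ring in the benzyl member, `[O:1]=[CH:5]CCc1ccccc1`. The diene is the same in both, `Br[C:4]([CH:8]=[CH2:2])=[CH2:7]`, with bromine on C4, next to the end C7; C2 is its other end. The change sits further off: two methylene groups stand between it and the reacting atom C5. The isobutyl member is drawn as `Br[C:4]([CH:8]=[CH2:2])=[CH2:7].CC(C)CC[CH:5]=[O:1]>>CC(C)CC[C@H:5]1[CH2:2][CH:8]=[C:4](Br)[CH2:7][O:1]1`, and the benzyl member closes in the same way. Two bonds form, C2-C5 and C7-O1. C5-O1, C2-C8 and C4-C7 each drop to a single bond, and C8-C4 rises to a double bond.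

From these structures the forecaster reasoned that each chain would act on the carbonyl as an ordinary alkyl group. The forecaster thought that the phenyl ring could fold back over the diene and lower the benzyl barrier slightly. The forecaster concluded that the two barriers should be the same, with a small gap in favour of the benzyl member.

The level is ωB97M-V/def2-TZVP//B3LYP-D3(BJ)/def2-SVP in the gas phase, the energies are given in electronic energy and a barrier is counted from the separated molecules, unless something else is named. As to the two barriers, the blind forecast that the two barriers would come out about the same does not hold: the barrier in electronic energy above the separated molecules at ωB97M-V/def2-TZVP//B3LYP-D3(BJ)/def2-SVP in the gas phase for the benzyl member, 27.5 kcal/mol, is lower than that for the isobutyl member, 28.8 kcal/mol. The blind forecast of 0.4 kcal/mol for the gap between the two barriers in electronic energy above the separated molecules at ωB97M-V/def2-TZVP//B3LYP-D3(BJ)/def2-SVP in the gas phase came out 0.9 kcal/mol too small. In the calculation, the barrier in electronic energy above the separated molecules at ωB97M-V/def2-TZVP//B3LYP-D3(BJ)/def2-SVP in the gas phase of the isobutyl member lies 1.3 kcal/mol above that of the benzyl member.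

Now the two transition states, both exo, with the reacting atoms in a ring of six atoms. The chain hangs on C5. The bond to ask about next is C2-C5. The optimised structures have C2-C5 at 2.09 Å at the transition state of the isobutyl member and C2-C5 at 2.06 Å at the transition state of the benzyl member. Then comes C7-O1, along with the progress of both new bonds. Bond orders are Wiberg bond orders in the IAO basis, at B3LYP-D3(BJ)/def2-SVP. For these quantities, the two members are about the same in the C7-O1 distance, the share of its change in bond order that C2-C5 has made and the share of its change in bond order that C7-O1 has made, all at the transition state. The transition state is central in both members.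

At the end of the step, the reaction energy in electronic energy between the separate, relaxed molecules of the two sides at ωB97M-V/def2-TZVP//B3LYP-D3(BJ)/def2-SVP in the gas phase for the isobutyl member, -28.3 kcal/mol, is higher than that for the benzyl member, -29.7 kcal/mol. A second pair of barriers closes the answer: the barrier in electronic energy above the separated molecules at B3LYP-D3(BJ)/def2-SVP in the gas phase for the isobutyl member, 23.9 kcal/mol, is higher than that for the benzyl member, 21.8 kcal/mol.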